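Read the groups off the drawing, `CS(=O)(=O)[N:8]=[N+:5]=[N-:6].CCO[C:7]#[CH:4]>>CCO[c:7]1[n:8](S(C)(=O)=O)[n:5][n:6][cH:4]1`: the methanesulfonyl group sits on N8, at one end of the chain N8, N5, N6, and N6 stands at the free end. On the alkyne, C7 bears the ethoxy group and C4 bears one hydrogen. Two bonds must form, N8-C7 and N6-C4, and the product holds a ring of five atoms: C7, N8, N5, N6 and C4. In that ring the methanesulfonyl group stays on N8 and the ethoxy group on C7, and these two ring atoms are bonded to each other.

The step drawn here, read from left to right, is a 1,3-dipolar cycloaddition of an azide to an alkyne.

How high is the climb to the saddle point of this step? Here the level is ωB97M-V/def2-TZVP//B3LYP-D3(BJ)/def2-SVP in the gas phase, energies are told in electronic energy and a barrier is measured from the separated molecules, save where something else is named. The calculation gives a barrier that comes to 14.3 kcal/mol above the separated molecules, in electronic energy at ωB97M-V/def2-TZVP//B3LYP-D3(BJ)/def2-SVP in the gas phase.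

What becomes of that number in the other kinds of energy? Zero-point energy brings a barrier that comes to 14.9 kcal/mol above the separated molecules, in electronic energy with zero-point energy at ωB97M-V/def2-TZVP//B3LYP-D3(BJ)/def2-SVP in the gas phase. Enthalpy brings a barrier that comes to 14.5 kcal/mol above the separated molecules, in enthalpy at ωB97M-V/def2-TZVP//B3LYP-D3(BJ)/def2-SVP in the gas phase. The free energy of activation is the free-energy gap between the saddle point and the separated reactants in their chosen standard state. For this step it appears as a barrier that comes to 27.5 kcal/mol above the separated molecules, in free energy (harmonic, 1 atm) at ωB97M-V/def2-TZVP//B3LYP-D3(BJ)/def2-SVP in the gas phase. The treatment of the low modes turns this into a barrier that comes to 28.2 kcal/mol above the separated molecules, in free energy (low modes after Grimme, 1 atm) at ωB97M-V/def2-TZVP//B3LYP-D3(BJ)/def2-SVP in the gas phase. A change of standard state brings a barrier that comes to 25.6 kcal/mol above the separated molecules, in free energy (harmonic, 1 M) at ωB97M-V/def2-TZVP//B3LYP-D3(BJ)/def2-SVP in the gas phase, and for the low-mode treatment a barrier that comes to 26.3 kcal/mol above the separated molecules, in free energy (low modes after Grimme, 1 M) at ωB97M-V/def2-TZVP//B3LYP-D3(BJ)/def2-SVP in the gas phase.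

What happens when the geometries stay and the method changes? On the geometries optimised at B3LYP-D3(BJ)/def2-SVP, the saddle point's and those of the minima on both sides, the barrier in electronic energy above the separated molecules in the gas phase comes to 5.9 kcal/mol at B3LYP-D3(BJ)/def2-SVP, 11.1 kcal/mol at B3LYP/6-31G(d), 10.4 kcal/mol at PBE0-D3(BJ)/def2-TZVP, 11.1 kcal/mol at ωB97X-D/def2-SVP and 14.3 kcal/mol at ωB97M-V/def2-TZVP. Three of these values can also be read as shifts. With B3LYP-D3(BJ)/def2-SVP as the reference, B3LYP/6-31G(d)//B3LYP-D3(BJ)/def2-SVP gives a barrier, counted from the separated molecules, that is 5.2 kcal/mol higher, in electronic energy in the gas phase. In the same way, with B3LYP-D3(BJ)/def2-SVP as the reference, PBE0-D3(BJ)/def2-TZVP//B3LYP-D3(BJ)/def2-SVP gives a barrier, counted from the separated molecules, that is 4.5 kcal/mol higher, in electronic energy in the gas phase. Likewise, with B3LYP-D3(BJ)/def2-SVP as the reference, ωB97X-D/def2-SVP//B3LYP-D3(BJ)/def2-SVP gives a barrier, counted from the separated molecules, that is 5.2 kcal/mol higher, in electronic energy in the gas phase.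

And once a solvent surrounds the molecules? Two solvents appear here, each with two continuum models. For the first, going from the gas phase to a conductor-like polarizable continuum model of acetonitrile at B3LYP-D3(BJ)/def2-SVP, in electronic energy, raises the barrier, counted from the separated molecules, by 3.3 kcal/mol. With its second model, going from the gas phase to the SMD (solvation model based on density) continuum model of acetonitrile at B3LYP-D3(BJ)/def2-SVP, in electronic energy, raises the barrier, counted from the separated molecules, by 1.8 kcal/mol. For the other solvent, going from the gas phase to a conductor-like polarizable continuum model of toluene at B3LYP-D3(BJ)/def2-SVP, in electronic energy, raises the barrier, counted from the separated molecules, by 1.9 kcal/mol. With its second model, going from the gas phase to the SMD (solvation model based on density) continuum model of toluene at B3LYP-D3(BJ)/def2-SVP, in electronic energy, moves the barrier, counted from the separated molecules, by 0.1 kcal/mol: the two values count as about the same.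

Where does the step lead, once both new bonds stand in the ring?

The step shows a reaction energy of -62.8 kcal/mol between the minima at the two ends of the path, in electronic energy at ωB97M-V/def2-TZVP//B3LYP-D3(BJ)/def2-SVP in the gas phase.

The path has a reaction energy of -63.0 kcal/mol between the minima at the two ends of the path, in electronic energy at B3LYP-D3(BJ)/def2-SVP in the gas phase.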